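How do the bonds change when propane meets this open nitrogen chain, and how far apart do the step's two computed barriers lie?

Let us begin with what is drawn around the reacting atoms, in the reaction `C[CH2:9]C.[H]/[N:3]=[CH:5]/[CH:4]=[C:1]=[NH:2]>>[H]/[N:2]=[C:1](/[CH:4]=[CH:5]\[NH2:3])[CH:9](C)C`. This step is classed by the bonds that change in it: a carbon-carbon bond forms, a hydrogen-nitrogen bond forms, a carbon-hydrogen bond breaks, a carbon-carbon single bond becomes a double bond, a carbon-carbon double bond becomes a single bond and a carbon-nitrogen double bond becomes a single bond; the other members are steps that start from two molecules, taken from a public data set and computed anew, that share this pattern. In the steps of one class the same bonds change and the same ones share an atom; the members have at most 9 non-hydrogen atoms.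

Take propane. Its central carbon, C9, carries two methyl groups, the hydrogen H9 and one further hydrogen. The partner is an open chain of two nitrogens and three carbons. N3, at one end, bears a hydrogen and is double-bonded to C5. C5 and C4 each bear one hydrogen and share a single bond. C4 is double-bonded to C1, and C1 carries no hydrogen; its other double bond goes to N2, at the other end of the chain, which bears a hydrogen. C9-C1 forms, joining the central carbon of propane to the hydrogen-free carbon of the chain. C9-H9 breaks and N3-H9 forms in the same step. Along the chain, N3-C5 drops to a single bond, C4-C5 rises to a double bond and C1-C4 drops to a single bond. At the saddle point six of the seven named atoms form a ring, and the remaining one lies outside it. In the product C1 carries an isopropyl group, and N3 has become an amino group.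

The geometries come from B3LYP-D3(BJ)/def2-SVP; the barriers, electronic energies in the gas phase, count from the separated molecules. At B3LYP-D3(BJ)/def2-SVP this step's barrier is 39.5 kcal/mol, at ωB97M-V/def2-TZVP 49.5 kcal/mol: a move by +10.0 kcal/mol. The 51 steps of its class computed alike show +7.4 kcal/mol in the median for that change, eight of ten between +6.2 kcal/mol and +9.9 kcal/mol: this step lies over the upper end of that span. What carries over to a next step computed alike is the barrier at B3LYP-D3(BJ)/def2-SVP plus the class's median, with an allowance of 2.5 kcal/mol, as an estimate of the barrier at ωB97M-V/def2-TZVP: in the class itself that held for eight of ten or more of the steps. Left as it stands, this step's 39.5 kcal/mol at B3LYP-D3(BJ)/def2-SVP lies 10.0 kcal/mol from its barrier at ωB97M-V/def2-TZVP; the class's median added gives a sum of 46.9 kcal/mol, 2.6 kcal/mol away: outside the allowance. The 51 steps counted include this step.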